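`C/[N:5]=[CH:9]/[C:2]([N+](=O)[O-])=[C:6](C)[CH3:7]>>C[NH:5]/[CH:9]=[C:2](/[N+](=O)[O-])[C:6](C)=[CH2:7]`

`CC(C)[C:2](/[CH:9]=[N:5]/C)=[C:6](C)[CH3:7]>>CC(C)/[C:2](=[CH:9]/[NH:5]C)[C:6](C)=[CH2:7]`

As drawn, from left to right, either reaction is a [1,5] sigmatropic shift of hydrogen from a methyl group, cis to the imine carbon and facing the lone pair of nitrogen, to the nitrogen of a 1-azadiene, giving a dienamine.

What stays the same in both reactions is the chain N5, C9, C2, C6, C7. N5 carries a methyl group and is double-bonded to C9, which bears one hydrogen. C9 is joined to C2, and C2 is double-bonded to C6. C6 carries two methyl groups; one of them is C7, which holds H7. In the nitro member and the isopropyl member alike, H7-N5 forms and H7-C7 breaks. Along the chain, C7-C6 rises to a double bond, C6-C2 drops to a single bond, C2-C9 rises to a double bond and C9-N5 drops to a single bond.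

The one group that is changed sits on C2, the middle atom of the chain. The nitro member has a nitro group there, bound through its nitrogen. The isopropyl member has an isopropyl group, bound through the carbon that carries its two methyl groups. C2 lies two bonds from N5 and two bonds from C7, and its bonds to C9 and C6 are among those that change. In each product, N5 bears its methyl group, the former H7 and C9, a double bond joins C9 and C2, and C7 is a methylene end double-bonded to C6, which keeps its other methyl group. C2 keeps its nitro or isopropyl group.

The kind of energy and the level stay the same throughout: electronic energy, at B3LYP-D3(BJ)/def2-SVP; the two barriers have the same kind of zero: the reactant at its lowest located minimum; one set of geometries, from the gas phase, serves both media; at 1.0 kcal/mol or less a gap counts as too close to call.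

The nitro member's barrier stands at 19.9 kcal/mol and the isopropyl member's at 24.0 kcal/mol in the gas phase, a gap of 4.1 kcal/mol with the nitro member as the lower.

The nitro member comes to a barrier of 19.5 kcal/mol in a conductor-like polarizable continuum model of toluene, the isopropyl member to one of 24.1 kcal/mol; between the two lies a gap of 4.6 kcal/mol, the nitro member being the lower.

The barriers move by -0.4 kcal/mol for the nitro member and by +0.1 kcal/mol for the isopropyl member between the gas phase and the conductor-like model of toluene; the isopropyl member's barrier less the nitro member's makes a gap of +4.1 kcal/mol before the change and of +4.6 kcal/mol after, a move of 0.5 kcal/mol.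

With 163 pairs of 135 reactions of this class counted, a barrier's move has a median size of 0.2 kcal/mol, a gap's move one of 0.2 kcal/mol, and eight of ten gaps move by no more than 0.6 kcal/mol; of the 91 pairs whose gap is called in the gas phase, the order in the conductor-like model of toluene is the same in 86, the reverse in none and too close to call in 5; the class's count takes in this pair too.

When a further pair of the class is taken up, what the gap is in the gas phase serves as the estimate in the conductor-like model of toluene, and eight of ten stay within 0.6 kcal/mol of that; a barrier's own median move, 0.2 kcal/mol, does not exceed a gap's 0.2 kcal/mol; these numbers leave aside how near the continuum model comes to the truth.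

This pair's own move of the gap, 0.5 kcal/mol, lies within the 0.6 kcal/mol that covers eight cases of ten; and the order stands: the lower barrier is the nitro member's in the gas phase and in the conductor-like model of toluene.

How often such an estimate holds was counted on some computed cases of the class; for further cases it may hold less often.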